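`COC[C:4](COC)=[S+:1][O-:2].FC(F)(F)[C:5]#[C:3]C(F)(F)F>>COC[C:4]1(COC)[S:1][O:2][C:3](C(F)(F)F)=[C:5]1C(F)(F)F`

`C[C:4](C)=[S+:1][O-:2].FC(F)(F)[C:5]#[C:3]C(F)(F)F>>C[C:4]1(C)[S:1][O:2][C:3](C(F)(F)F)=[C:5]1C(F)(F)F`

Each of the two reactions drawn here, read from left to right, is a 1,3-dipolar cycloaddition of a sulfine (a thiocarbonyl oxide) to an alkyne.

One change separates the two: C4 carries two methoxymethyl groups in the methoxymethyl member and two methyl groups in the methyl member. Everything else in the drawings is identical. Note to self on the sulfine: C4 is double-bonded to S1, S1 carries O2, and the formal charges sit plus on S1 and minus on O2. In the methoxymethyl member, each group reaches C4 through its methylene carbon, with an ether oxygen next along and a methyl at the end. The alkyne partner is the same in both: a triple bond between C3 and C5, with a trifluoromethyl group on each of those carbons.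

Bonds, for both members at once: C4-C5 forms and O2-C3 forms. No bond breaks outright in the drawing. C4-S1 drops to a single bond, and C5-C3 goes from triple to double. The changed groups sit directly on a reacting atom: C4 is one end of the new C4-C5 bond.

Products: each is a neutral five-membered ring, running C4, S1, O2, C3, C5 and back to C4, with the formal charges gone. C3 and C5 share the ring double bond, and each keeps its trifluoromethyl group. C4 is now a saturated ring carbon holding its original pair of groups: methoxymethyl in the methoxymethyl member's product, methyl in the methyl member's.

At 1.0 kcal/mol or less a gap counts as too close to call; the kind of energy and the medium stay the same throughout: electronic energy, in the gas phase; the zero of both barriers is the separated molecules; the geometries come from B3LYP-D3(BJ)/def2-SVP for both levels.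

At M06-2X/def2-TZVP the calculation gives 13.4 kcal/mol for the methoxymethyl member and 15.4 kcal/mol for the methyl member; the methoxymethyl member's is the lower by 2.0 kcal/mol.

The barriers at ωB97M-V/def2-TZVP are 12.2 kcal/mol for the methoxymethyl member and 14.7 kcal/mol for the methyl member, a gap of 2.5 kcal/mol with the methoxymethyl member as the lower.

Between M06-2X/def2-TZVP and ωB97M-V/def2-TZVP the two barriers move by -1.2 kcal/mol (the methoxymethyl member) and -0.7 kcal/mol (the methyl member); the gap between the two, counted as the methyl member's barrier less the methoxymethyl member's, changes from +2.0 kcal/mol to +2.5 kcal/mol, by 0.5 kcal/mol.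

For the 566 pairs counted in this class, which 461 reactions make up, barriers move by 0.6 kcal/mol in the median, gaps by 0.2 kcal/mol, each taken without its sign; in eight of ten pairs the gap moves by 0.5 kcal/mol at most; counted over the 259 pairs whose gap is called at M06-2X/def2-TZVP: the same order at ωB97M-V/def2-TZVP in 251, the other order in none, too close to call in 8; this pair is among those counted.

Turning to a further pair of the class, the gap at M06-2X/def2-TZVP stands for the gap at ωB97M-V/def2-TZVP, give or take 0.5 kcal/mol in eight cases of ten; against a gap's 0.2 kcal/mol, a barrier's own median move is 0.6 kcal/mol: twice as much or more; the 0.5 kcal/mol comes from the spread of the gaps' moves and holds nothing of the error of either level.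

Here the gap moves by 0.5 kcal/mol and so lies within the 0.5 kcal/mol that eight of ten keep; and the order stands: the lower barrier is the methoxymethyl member's at M06-2X/def2-TZVP and at ωB97M-V/def2-TZVP.

How often such an estimate holds was counted on some computed cases of the class; for further cases it may hold less often.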